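Which bonds are made and which are broken in this step can be read from the labelled reaction: `C[C:8]1=[CH:4]C[CH:1]=[CH:6]1.FC(F)(F)[CH:2]=[O:3]>>C[C:8]1=[CH:6][C@H:1]2C[C@@H:4]1[O:3][C@H:2]2C(F)(F)F`. The step drawn here, read from left to right, is a hetero-Diels-Alder reaction of a diene with a heterodienophile.

The diene is `C[C:8]1=[CH:4]C[CH:1]=[CH:6]1`, a five-membered carbon ring with one methyl group on it. Its two double bonds are C8-C4 and C1-C6, and the single bond C6-C8 links them inside the ring. A methylene group closes the ring between C4 and C1. C4 and C1 are the two ends of the diene, and each bears one hydrogen. The methyl group stands on C8, an inner carbon of the diene, and C6, the other inner carbon, bears a hydrogen. The heterodienophile is `[O:3]=[CH:2]C(F)(F)F`, trifluoroacetaldehyde. Its reacting bond is the carbon-oxygen double bond C2-O3. C2 bears a hydrogen and the trifluoromethyl group, and O3 bears nothing further.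

Two bonds form: C1-C2, a new carbon-carbon bond, and C4-O3, a new carbon-oxygen bond. No bond breaks outright. C2-O3 drops to a single bond. C8-C4 drops to a single bond, and C1-C6 drops to a single bond. C6-C8 rises to a double bond.

The product is `C[C:8]1=[CH:6][C@H:1]2C[C@@H:4]1[O:3][C@H:2]2C(F)(F)F`, a bicyclic ether. Its new six-membered ring runs through C1, C2, O3, C4, C8 and C6, and the methylene group now bridges C1 and C4. C4 bears the ring oxygen, C1 bears C2, and C2 bears the trifluoromethyl group beside the oxygen.

Counted from the separated molecules: electronic energies, gas phase, geometries from B3LYP-D3(BJ)/def2-SVP throughout. This step's barrier reads 12.8 kcal/mol at B3LYP/def2-SVP and 5.5 kcal/mol at B3LYP-D3(BJ)/def2-SVP, a move by -7.3 kcal/mol. The class's own record, 638 steps computed alike: a median move of -7.2 kcal/mol, eight of ten from -8.9 kcal/mol to -6.0 kcal/mol: this step lies inside that span. The barrier at B3LYP/def2-SVP with the class's median added came within 1.7 kcal/mol of the barrier at B3LYP-D3(BJ)/def2-SVP in eight of ten or more of these steps: allow for as much on a next step of the class. On this step itself 12.8 kcal/mol with the median added gives 5.6 kcal/mol, 0.1 kcal/mol from the 5.5 kcal/mol at B3LYP-D3(BJ)/def2-SVP: within that allowance.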